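`C/[C:3](=[CH:6]/[C:4](C(F)(F)F)=[O:9])[O:8][C:5](=O)c1ccccc1F>>C[C:3](/[CH:6]=[C:4](/C(F)(F)F)[O:9][C:5](=O)c1ccccc1F)=[O:8]`

`C/[C:3](=[CH:6]/[C:4](C(F)(F)F)=[O:9])[O:8][C:5](=O)c1ccco1>>C[C:3](/[CH:6]=[C:4](/C(F)(F)F)[O:9][C:5](=O)c1ccco1)=[O:8]`

The two reactions drawn here belong to one class: read from left to right, each is a 1,5-shift of an acyl group between the two oxygens of an enol ester of a 1,3-dicarbonyl compound.

The 2-fluorophenyl member and the 2-furyl member share one chain: a methyl group on C3, a hydrogen on C6 and a trifluoromethyl group on C4. In each reactant, C3 and C6 are joined by a double bond, and C4 is a ketone carbon with O9 as its carbonyl oxygen. C3 also carries the enol oxygen O8, which is bound to the acyl carbon C5. Besides O8, C5 bears a carbonyl oxygen of its own and a ring. In both reactions, O9-C5 forms and O8-C5 breaks, so the acyl group passes from O8 to O9. Within the chain, C3-O8 rises to a double bond and C4-C6 rises to a double bond, whereas C6-C3 drops to a single bond and O9-C4 drops to a single bond. The one group that differs is the ring on C5. The 2-fluorophenyl member has a benzene ring with fluorine on the ring carbon next to the one bound to C5. The 2-furyl member has a furan ring, bound to C5 through the ring carbon next to the ring oxygen. This group therefore stands directly on a reacting atom, C5, which forms one bond and breaks another. Each product is again an enol ester: O9 carries the acyl group and stands on C4 beside the trifluoromethyl group, and C3 is the carbonyl carbon of a methyl ketone with O8 as its oxygen.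

Every barrier below is an electronic energy in the gas phase; either member's barrier starts from the reactant at its lowest located minimum; a gap is called only where it is larger than 1.0 kcal/mol; both levels use one set of geometries, optimised at B3LYP-D3(BJ)/def2-SVP. The 2-fluorophenyl member comes to a barrier of 14.3 kcal/mol at B3LYP/def2-SVP, the 2-furyl member to one of 16.4 kcal/mol: the two lie 2.1 kcal/mol apart, and the 2-fluorophenyl member has the lower barrier. For the 2-fluorophenyl member the barrier at B3LYP-D3(BJ)/def2-SVP is 13.8 kcal/mol, for the 2-furyl member it is 16.3 kcal/mol, a gap of 2.5 kcal/mol with the 2-fluorophenyl member as the lower. The barriers move by -0.5 kcal/mol for the 2-fluorophenyl member and by -0.1 kcal/mol for the 2-furyl member between B3LYP/def2-SVP and B3LYP-D3(BJ)/def2-SVP; with its sign, as the 2-furyl member's barrier less the 2-fluorophenyl member's, the gap reads +2.1 kcal/mol and then +2.5 kcal/mol: a move of 0.4 kcal/mol. Over 311 counted pairs, made of 235 reactions of this class, by size, the median move is 0.6 kcal/mol for a barrier and 0.2 kcal/mol for a gap, and eight gaps of ten move by 1.0 kcal/mol or less; among the 179 pairs with a called gap at B3LYP/def2-SVP the order is the same at B3LYP-D3(BJ)/def2-SVP for 159, the other way round for none and too close to call for 20; this pair is one of those counted. Turning to a further pair of the class, the gap at B3LYP-D3(BJ)/def2-SVP is estimated as the gap at B3LYP/def2-SVP, plus or minus 1.0 kcal/mol in eight cases of ten; the barriers themselves move at least twice as far: 0.6 kcal/mol in the median against 0.2 kcal/mol; how true either level is lies outside these numbers. With 0.4 kcal/mol, the move of this pair's gap lies within the allowance of 1.0 kcal/mol; the pair's order holds: the 2-fluorophenyl member has the lower barrier at B3LYP/def2-SVP and at B3LYP-D3(BJ)/def2-SVP.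

How often such an estimate holds was counted on some computed cases of the class; for further cases it may hold less often.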